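How high is the barrier when this diazo compound adds to each of four alkynes, and what else changes from one alkyne to the next?

Let us begin with the ring of atoms in which the bonds change, and let us draw it. For the ethoxy member, the reaction is `Clc1ccc([CH:6]=[N+:8]=[N-:7])cc1.CCOC[C:4]#[CH:3]>>CCOC[C:4]1=[CH:3][C@H:6](c2ccc(Cl)cc2)[N:8]=[N:7]1`. Follow the numbered atoms. The diazo compound `[N-:7]=[N+:8]=[CH:6]c1ccc(Cl)cc1` brings three of them in a row, C6, N8 and N7, and the alkyne `[CH:3]#[C:4]COCC` brings two, C3 and C4. At the transition state these reacting atoms form a ring of five atoms. Two bonds form to close it: C6-C3 and N7-C4. C6-N8 drops to a single bond. C3-C4 is a triple bond in the alkyne and a double bond in the product.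

All four members share this picture. The diazo compound is the same molecule each time, with a benzene ring and its chlorine on C6, and the same five labelled atoms react. What differs lies on the alkyne. C3 carries a hydrogen in every member. C4 carries a methylene, and the varied group hangs on that methylene, one atom removed from C4 and outside the new ring.

Now look at the other three alkynes: `C#CCc1ccoc1` for the 3-furyl member, `C#CCOC(=O)OC` for the methoxycarbonyloxy member and `C#CCc1ncco1` for the oxazol-2-yl member. They sort into two pairs by the atom bonded to the methylene. In the ethoxy and methoxycarbonyloxy members, that atom is an oxygen. The ethoxy oxygen carries an ethyl chain, whereas the other oxygen carries a carbonyl carbon, which also bears a methoxy group. In the 3-furyl and oxazol-2-yl members, that atom is a carbon in a ring of five atoms. The 3-furyl ring holds one oxygen, and the methylene is bonded to a carbon that is one atom away from the carbon next to that oxygen. The oxazol-2-yl ring holds an oxygen and a nitrogen, and the methylene is bonded to the carbon between them.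

That leaves your question open in several parts. How high is the climb for each alkyne? Which other quantity changes along with it: the reaction energy, the length of a forming bond, how far the bonds have come, or how evenly they change? We will take them one at a time.

We need a convention for the energies. Energies are given in electronic energy at ωB97M-V/def2-TZVP//B3LYP-D3(BJ)/def2-SVP in the gas phase and a barrier is counted from the separated molecules, unless something else is named.

Set the ethoxy alkyne beside the 3-furyl alkyne: in the calculation, the barrier in electronic energy above the separated molecules at ωB97M-V/def2-TZVP//B3LYP-D3(BJ)/def2-SVP in the gas phase for the 3-furyl member, 16.2 kcal/mol, is higher than that for the ethoxy member, 14.7 kcal/mol. Now the remaining two alkynes: the barrier in electronic energy above the separated molecules at ωB97M-V/def2-TZVP//B3LYP-D3(BJ)/def2-SVP in the gas phase for the oxazol-2-yl member, 15.7 kcal/mol, is higher than that for the methoxycarbonyloxy member, 13.5 kcal/mol. Across all four alkynes there is a range of 2.7 kcal/mol between the lowest and the highest value of the barrier in electronic energy above the separated molecules at ωB97M-V/def2-TZVP//B3LYP-D3(BJ)/def2-SVP in the gas phase in the series.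

Does the reaction energy go along with the barrier? Take the alkynes in the order in which we met them in the pairs above. The ethoxy alkyne comes with a reaction energy for the ethoxy member of -54.2 kcal/mol in electronic energy between the separate, relaxed molecules of the two sides at ωB97M-V/def2-TZVP//B3LYP-D3(BJ)/def2-SVP in the gas phase. The 3-furyl alkyne stands at a reaction energy for the 3-furyl member of -54.7 kcal/mol in electronic energy between the separate, relaxed molecules of the two sides at ωB97M-V/def2-TZVP//B3LYP-D3(BJ)/def2-SVP in the gas phase. The methoxycarbonyloxy alkyne has a reaction energy for the methoxycarbonyloxy member of -55.9 kcal/mol in electronic energy between the separate, relaxed molecules of the two sides at ωB97M-V/def2-TZVP//B3LYP-D3(BJ)/def2-SVP in the gas phase. The oxazol-2-yl alkyne has a reaction energy for the oxazol-2-yl member of -55.6 kcal/mol in electronic energy between the separate, relaxed molecules of the two sides at ωB97M-V/def2-TZVP//B3LYP-D3(BJ)/def2-SVP in the gas phase. Set these beside the barriers and read them for yourself.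

Next comes one length, that of the forming bond between the diazo carbon and the alkyne end that bears the hydrogen. The optimised structures have C6-C3 measuring 2.22 Å at the transition state of the ethoxy member and C6-C3 measuring 2.23 Å at the transition state of the 3-furyl member. The other two have C6-C3 measuring 2.21 Å at the transition state of the methoxycarbonyloxy member and C6-C3 measuring 2.23 Å at the transition state of the oxazol-2-yl member.

How far have the bonds come at that point? We need a yardstick for this: by bond order is meant the Wiberg bond order in the IAO basis, at B3LYP-D3(BJ)/def2-SVP. On position along the path, the transition state is early in all four members. Here are the figures for the two new bonds: on average the two forming bonds stand at 26% of their change in bond order at the transition state of the ethoxy member, and on average the two forming bonds stand at 26% of their change in bond order at the transition state of the 3-furyl member. The second pair reads alike in form: on average the two forming bonds stand at 26% of their change in bond order at the transition state of the methoxycarbonyloxy member, and on average the two forming bonds stand at 26% of their change in bond order at the transition state of the oxazol-2-yl member. Bond by bond, take the methoxycarbonyloxy alkyne as a case: C6-C3 stands at 31% of its change in bond order at the transition state of the methoxycarbonyloxy member, and N7-C4 stands at 22% of its change in bond order.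

One quantity remains: how evenly do the two new bonds change? The calculation finds a synchronicity of 0.86 at the transition state of the ethoxy member and a synchronicity of 0.89 at the transition state of the 3-furyl member. Next to these stand a synchronicity of 0.84 at the transition state of the methoxycarbonyloxy member and a synchronicity of 0.88 at the transition state of the oxazol-2-yl member.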